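A forecaster has the structures and the bonds that change, and no number from any calculation. The step as drawn is `COC(=O)C[NH+:1](CC(=O)OC)[BH3-:7].O=[C:2]=[O:9]>>COC(=O)C[N:1](CC(=O)OC)[BH2:7].O=[CH:2][OH:9]`. As drawn, from left to right, this step is a transfer of two hydrogens from an amine borane to carbon dioxide. Partner A is `[BH3-:7][NH+:1](CC(=O)OC)CC(=O)OC`, which bears N1, H1, B7 and H7, and partner B is `O=[C:2]=[O:9]`, which bears C2 and O9.

The drawing can be read directly. N1 carries H1, B7 and two methylene arms, and each arm ends in a methyl ester. B7 carries H7 and two further hydrogens. N1 bears a formal positive charge and B7 a formal negative charge. In carbon dioxide, C2 stands between two oxygens, one of them O9. On the right side stand an uncharged molecule with B7 bound to N1, and a molecule in which C2 carries the former H7 and O9 carries the former H1. Two bonds form, H1-O9 and H7-C2, and two break, H1-N1 and B7-H7. C2-O9 drops to a single bond. Three questions remain open. How high is the pass, how long are the changing bonds at its top, and where does that top lie between the two ends?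

The forecaster reasoned that carbon dioxide would be a poor hydride acceptor until it bent. A part of the cost should therefore go into distorting the linear molecule. Two molecules would also have to come together, and the forecaster reasoned that this loss of freedom would belong in the free energy. The ester arms on N1 were thought to be electron withdrawing. They should make H1-N1 more acidic, which should help the move of H1 to O9. The same arms should make B7-H7 less hydridic, and that should hinder the move of H7 to C2. The forecaster judged the hydride transfer to be the harder event that would set the barrier. It expected a net barrier above that of an unsubstituted amine borane.

For the geometry, the forecaster reasoned that the hydride transfer would run somewhat ahead of the proton transfer. The carbon should gain hydride character before the oxygen became basic enough to pull the proton. B7-H7 should be stretched well beyond its normal length, and H7-C2 should still be longish. H7 would then sit roughly midway between boron and carbon. The forecaster concluded that a transition state with both hydrogens near their midpoints and a partly bent carbon dioxide would be central.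

Now the calculation. Energies are given in free energy (low modes after Grimme, 1 atm) at ωB97M-V/def2-TZVP//B3LYP-D3(BJ)/def2-SVP in the gas phase, unless something else is named, and a barrier is counted from the separated molecules. In the calculation, the path runs in one stage, and the saddle point has a single imaginary frequency of 1245i cm-1. The frontier orbitals come next. The computed partners have the HOMO of partner A at -7.4 eV at B3LYP-D3(BJ)/def2-SVP and the LUMO of partner B at 0.8 eV at B3LYP-D3(BJ)/def2-SVP. The reverse pairing has the HOMO of partner B at -10.2 eV at B3LYP-D3(BJ)/def2-SVP and the LUMO of partner A at -0.8 eV at B3LYP-D3(BJ)/def2-SVP. The gap from the HOMO of partner A to the LUMO of partner B at B3LYP-D3(BJ)/def2-SVP, 8.3 eV, is smaller than the gap from the HOMO of partner B to the LUMO of partner A at B3LYP-D3(BJ)/def2-SVP, 9.4 eV.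

Each partner pays to reach its shape at the saddle point. The electronic distortion energy of partner A at B3LYP-D3(BJ)/def2-SVP in the gas phase, 42.2 kcal/mol, is larger than that of partner B, 36.6 kcal/mol. Against these stands an electronic interaction energy of -58.5 kcal/mol between the two distorted partners at the transition state at B3LYP-D3(BJ)/def2-SVP in the gas phase. The 42.2 kcal/mol of electronic energy to distort partner A, the 36.6 kcal/mol of electronic energy to distort partner B and the electronic interaction energy of -58.5 kcal/mol between them add up to the barrier of 20.3 kcal/mol in electronic energy above the separated molecules at B3LYP-D3(BJ)/def2-SVP in the gas phase. The step then has a 36.9 kcal/mol barrier in free energy (low modes after Grimme, 1 atm) above the separated molecules at ωB97M-V/def2-TZVP//B3LYP-D3(BJ)/def2-SVP in the gas phase. The blind forecast of 29.0 kcal/mol for the barrier in free energy (low modes after Grimme, 1 atm) above the separated molecules at ωB97M-V/def2-TZVP//B3LYP-D3(BJ)/def2-SVP in the gas phase lies 7.9 kcal/mol under the calculated value. Between the two sides of the step lies a 0.2 kcal/mol reaction energy in free energy (low modes after Grimme, 1 atm) between the separate, relaxed molecules of the two sides at ωB97M-V/def2-TZVP//B3LYP-D3(BJ)/def2-SVP in the gas phase.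

The geometry starts at boron. The optimised path has B7-H7 measuring 1.22 Å at the reactant end of the path, and the saddle point has B7-H7 measuring 1.46 Å at the transition state. The forecast of 1.40 Å for B7-H7 is 0.06 Å shorter than the calculated value and counts as a hit. On the carbon side, the path ends with H7-C2 measuring 1.12 Å at the product end of the path, and the saddle point has H7-C2 measuring 1.27 Å at the transition state. The forecast of 1.45 Å for H7-C2 is 0.18 Å longer than the calculated value. H1 lies between N1 and O9, with H1-N1 measuring 1.28 Å and H1-O9 measuring 1.23 Å. The motion at the saddle point divides as follows: H1-N1 makes up 46% of the stretching of the four forming and breaking bonds in the imaginary mode, and H1-O9 makes up 44% of the stretching of the four forming and breaking bonds in the imaginary mode. For the two bonds at H7, B7-H7 makes up 4% of the stretching of the four forming and breaking bonds in the imaginary mode, and H7-C2 makes up 6% of the stretching of the four forming and breaking bonds in the imaginary mode.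

How far has each bond come at the saddle point? By bond order is meant the Wiberg bond order in the IAO basis, at B3LYP-D3(BJ)/def2-SVP. H1-O9 has made 55% of its change in bond order at the transition state, and H7-C2 has made 60% of its change in bond order. Among the breaking bonds, H1-N1 has made 48% of its change in bond order, and B7-H7 has made 60% of its change in bond order. B7-H7 and H7-C2 are about equally far along at the transition state. The remaining two bonds of the ring of atoms show C2-O9 with a bond order of 1.41 at the transition state and B7-N1 with a bond order of 0.93. The four forming and breaking bonds have made 56% of their change in bond order on average. The blind forecast that the transition state would be central holds: the transition state is central.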